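How do I read the bonds of this step, atom by atom: `CCC[C:7]1=[CH:4][C@@H:3](C)[O:6][C:8](=O)[CH2:1]1>>CCC[C:7](/[CH:4]=[CH:3]\C)=[CH2:1].O=[C:8]=[O:6]`?

The step drawn here, read from left to right, is a retro-hetero-Diels-Alder loss of carbon dioxide from a 3,6-dihydro-2-pyranone to a diene.

Two bonds have to break, C1-C8 and C3-O6, and no pair of atoms that starts unbonded ends up bonded. Both of these bonds lie in the reactant's six-membered ring, so walk round it from C7. C7 carries the propyl group and is double-bonded to C4, which bears one hydrogen. C4 is joined to C3, which bears a methyl group and one hydrogen and is the stereocentre of the molecule. C3 is joined to O6, the ring oxygen. O6 is joined to C8, the carbonyl carbon, whose other oxygen stands outside the ring and carries no label. C8 is joined to C1, a methylene group, and C1 closes the ring at C7.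

Now take the two breaks in turn. When C1-C8 breaks, the carbonyl carbon is lost from the methylene group. When C3-O6 breaks, the ring oxygen is lost from the carbon that bears the methyl group. The ring is then open at two places, and it falls into two molecules. One holds C8, O6 and the unlabelled oxygen: O6-C8 rises to a double bond, and C8 now bears two double bonds to oxygen. The other is a chain of four labelled carbons: C1-C7 rises to a double bond, C7-C4 drops to a single bond, and C4-C3 rises to a double bond. C1 is now a methylene end, and C3 bears its methyl group cis to C7 as drawn, with the stereocentre gone. The propyl group on C7 has no bond that changes.

Both barriers count from the reactant at its lowest located minimum, at B3LYP-D3(BJ)/def2-SVP in the gas phase, with geometries and harmonic frequencies of that level; in this class one molecule passes through the saddle point.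

The energy that vibrations keep at absolute zero, the zero-point energy, differs between starting point and saddle point: that difference is added.

In electronic energy 40.9 kcal/mol, with zero-point energy 38.5 kcal/mol: this reaction's correction comes to -2.4 kcal/mol.

491 reactions of the class are counted: their median correction is -2.5 kcal/mol, and four of five run from -2.8 kcal/mol to -2.1 kcal/mol.

What to try on a further reaction of the class: take off 2.5 kcal/mol, allow a margin of 0.4 kcal/mol; at least four cases in five stayed inside that.

40.9 kcal/mol less 2.5 kcal/mol leaves 38.4 kcal/mol; computed: 38.5 kcal/mol; the gap, 0.1 kcal/mol, lies inside the margin.

How often such an estimate holds was counted on some computed cases of the class; for further cases it may hold less often.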